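`CC[C@:6]1(F)[CH:1]=[CH:3][C:4]1=O>>CC/[C:6](F)=[CH:1]\[CH:3]=[C:4]=O`

`COC(OC)[C@:6]1(F)[CH:1]=[CH:3][C:4]1=O>>COC(OC)/[C:6](F)=[CH:1]\[CH:3]=[C:4]=O`

Each of the two reactions drawn here, read from left to right, is an electrocyclic ring opening of a cyclobutenone to a vinylketene.

One change between the two structures: the group on C6 is ethyl in the ethyl member and dimethoxymethyl in the dimethoxymethyl member. Ethyl here is a plain two-carbon chain; dimethoxymethyl is a single carbon carrying one hydrogen and two methoxy groups. Everything else in the drawings is shared. Each reactant is a cyclobutenone, a four-membered carbon ring with a ketone and one ring double bond. Reading the labels: C4 is the carbonyl carbon, C1 and C3 share the ring double bond, and C6 is the saturated ring carbon, bonded to C1 and C4 and bearing fluorine as well as the varied group. Bond changes, the same for both members: C4-C6 breaks. No bond forms between atoms that were apart. C3-C1 drops to a single bond. C1-C6 rises to a double bond. C4-C3 rises to a double bond. Worth remembering: the varied group sits directly on C6, one end of the bond that breaks, and its own bond to C6 stays intact. Both products are open-chain vinylketenes: C4 keeps its oxygen and is now the ketene carbon, with C3 as its partner, and C6 is the alkene end carrying fluorine and the varied group.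

No structure is optimised anew in the solvent model: the geometries are the gas-phase ones; which barrier is the lower is said only for gaps over 1.0 kcal/mol; all barriers here are electronic energies from one level, B3LYP-D3(BJ)/def2-SVP; both members' barriers are counted from the reactant at its lowest located minimum.

In the gas phase the barrier is 25.1 kcal/mol for the ethyl member and 24.3 kcal/mol for the dimethoxymethyl member: 0.8 kcal/mol apart, and so too close to call.

In a conductor-like polarizable continuum model of acetonitrile, the ethyl member has a barrier of 26.7 kcal/mol and the dimethoxymethyl member one of 25.5 kcal/mol; the dimethoxymethyl member's is the lower by 1.2 kcal/mol.

From the gas phase to the conductor-like model of acetonitrile the ethyl member's barrier moves by +1.6 kcal/mol and the dimethoxymethyl member's by +1.2 kcal/mol; taken as the dimethoxymethyl member's barrier less the ethyl member's, the gap is -0.8 kcal/mol in the gas phase and -1.2 kcal/mol in the conductor-like model of acetonitrile, a move of 0.4 kcal/mol.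

Over 350 counted pairs, made of 307 reactions of this class, a barrier's move has a median size of 1.4 kcal/mol, a gap's move one of 0.4 kcal/mol, and eight of ten gaps move by no more than 0.7 kcal/mol; the order that is called in the gas phase, in 237 pairs, stands in the conductor-like model of acetonitrile in 213, is turned round in none and is too close to call in 24; this pair is one of those counted.

As for a further pair of this class, the gap in the gas phase carries over to the conductor-like model of acetonitrile as it is, within 0.7 kcal/mol in eight cases of ten; against a gap's 0.4 kcal/mol, a barrier's own median move is 1.4 kcal/mol: twice as much or more; what is counted is what the change of medium does to a pair's gap, not the error of the continuum model.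

The gap of this pair moves by 0.4 kcal/mol, which lies within the 0.7 kcal/mol that covers eight cases of ten; the order of the two is too close to call in the gas phase and called in the conductor-like model of acetonitrile, with the dimethoxymethyl member the lower.

How often such an estimate holds was counted on some computed cases of the class; for further cases it may hold less often.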